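The forecaster could see the drawn structures, the bonds that change, the level, the medium and what was asked; it could see no number of the calculation. The drawing comes first: `COc1ccc([C:5]#[N+:8][CH2-:7])cc1.FC[C:3]#[CH:9]>>COc1ccc([C:5]2=[N:8][CH2:7][C:3](CF)=[CH:9]2)cc1`. The step drawn here, read from left to right, is a 1,3-dipolar cycloaddition of a nitrile ylide to an alkyne. Partner A is `[CH2-:7][N+:8]#[C:5]c1ccc(OC)cc1`, which bears C5, C7 and N8, and partner B is `[CH:9]#[C:3]CF`, which bears C3 and C9.

What does the drawing offer? C5 bears the aryl ring with its methoxy group, N8 stands between C5 and C7, and C7 is the methylene end. C3 bears the fluoromethyl group, and C9 is the terminal alkyne carbon. Two bonds form, C5-C9 and C7-C3. The product is drawn with a five-membered ring that holds one nitrogen.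

How high should the climb be? The forecaster pictured partner A as a high-lying and electron-rich dipole. It reasoned that donation from this dipole into the alkyne would control the step. The methoxy group was thought to temper the dipole slightly. The fluoromethyl group was thought to make the alkyne a somewhat better acceptor. The forecaster thought that the rigid in-plane pi bond would make the alkyne a bit less reactive than an alkene. It expected the barrier to stay low all the same.

What lengths should the two forming bonds have at the transition state? The forecaster reasoned, probably mistakenly, that C7 would be the nucleophilic end of the dipole; in such a nitrile ylide that end is usually the nitrile carbon, C5. It reasoned, probably also mistakenly, that the fluoromethyl group would make C3 the more electrophilic alkyne carbon; an electron-withdrawing group usually does that to the far carbon, here C9. On those premises, the forecaster judged that the pairing of C7 with C3 would give the shorter of the two contacts. It expected C5-C9 to be the longer one, since that bond would join the aryl-bearing carbon to the terminal alkyne carbon.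

Where on the path should the transition state stand? The forecaster concluded that a low barrier and a strongly exothermic step would put it early, with both bonds still long.

The calculation opens with a convention: barriers are counted from the separated molecules; unless something else is named they are given in electronic energy, in the gas phase, at ωB97M-V/def2-TZVP//B3LYP-D3(BJ)/def2-SVP. Among the orbitals of the separated partners, the gap from the HOMO of partner B to the LUMO of partner A at B3LYP-D3(BJ)/def2-SVP, 6.6 eV, is larger than the gap from the HOMO of partner A to the LUMO of partner B at B3LYP-D3(BJ)/def2-SVP, 5.4 eV.

What does the climb come to? Its top is a saddle point with a single imaginary frequency of 260i cm-1. The climb splits into three terms: the 8.0 kcal/mol of electronic energy to distort partner A, the 5.6 kcal/mol of electronic energy to distort partner B and the electronic interaction energy of -11.2 kcal/mol between them add up to the barrier of 2.4 kcal/mol in electronic energy above the separated molecules at B3LYP-D3(BJ)/def2-SVP in the gas phase. The second figure for the same climb is a barrier of 5.4 kcal/mol in electronic energy above the separated molecules at ωB97M-V/def2-TZVP//B3LYP-D3(BJ)/def2-SVP in the gas phase. The blind forecast of 8.0 kcal/mol for the barrier in electronic energy above the separated molecules at ωB97M-V/def2-TZVP//B3LYP-D3(BJ)/def2-SVP in the gas phase lies 2.6 kcal/mol over the calculated value. Across the whole step, the calculation arrives at a reaction energy in electronic energy between the separate, relaxed molecules of the two sides at ωB97M-V/def2-TZVP//B3LYP-D3(BJ)/def2-SVP in the gas phase that comes to -98.0 kcal/mol.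

Now the two contacts. The optimised structure has a C5-C9 distance of 2.41 Å at the transition state. On this contact, the forecast of 2.45 Å for C5-C9 is 0.04 Å longer than the calculated value and counts as a hit. The other forming bond comes in at a C7-C3 distance of 2.62 Å. The forecast of 2.25 Å for C7-C3 is 0.37 Å shorter than the calculated value. The guess that C7-C3 would be the shorter contact does not hold. For scale, the path ends with a C5-C9 distance of 1.48 Å at the product end of the path and a C7-C3 distance of 1.51 Å.

How far has the saddle point come along the path? Here by bond order is meant the Wiberg bond order in the IAO basis, at B3LYP-D3(BJ)/def2-SVP. The two new contacts show a C5-C9 bond order of 0.22 at the transition state and a C7-C3 bond order of 0.17. Within the partners, the calculation has a C9-C3 bond order of 2.64 and a C7-N8 bond order of 1.48. C5-C9 has made 19% of its change in bond order, and C7-C3 has made 16% of its change in bond order. On average the two forming bonds stand at 17% of their change in bond order, with a synchronicity of 0.91 at the transition state. Along the path the bonds change in one stage, and along the path C5-C9 and C7-C3 change together. The blind forecast that the transition state would be early holds: the saddle point is early.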